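`C[Se:6]c1ccco1.C[C:7](=[O:4])[O:5][OH:3]`

Se6 carries a methyl group and a furan ring, joined at the ring carbon next to the ring oxygen. On the other partner, C7 carries a methyl group, a double bond to O4 and a single bond to O5. O5 is joined to O3, and O3 carries H3, so O3 is the outer oxygen of the peroxide unit.

Reaction as drawn: `C[Se:6]c1ccco1.C[C:7](=[O:4])[O:5][OH:3]>>C[Se@@:6](c1ccco1)=[O:3].C[C:7]([OH:4])=[O:5]`

The step drawn here, read from left to right, is an oxidation of a selenide to the selenoxide by a peracid.

Reading the two sides against each other: Se6-O3 forms, H3-O4 forms, O3-H3 breaks and O3-O5 breaks. The furan ring and the methyl group on Se6 stay out of that list. O4 and O5 both sit on C7, and H3 ends up on O4.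

The forecaster pictured the lone pair on Se6 attacking O3. Se6 was thought to be a strong nucleophile. It reasoned that the peroxide bond would stretch cheaply and that the barrier would be low. The forecaster argued that nucleophilic attack would drive the step. It expected Se6-O3 to change before the hydrogen moved. H3 should stay on O3 at the transition state and hop to O4 only once O4 had become basic. The forecaster judged that a strongly exothermic step should have an early transition state. It reasoned that the proton relay would follow the transfer of O3 to Se6, so the path should run in two stages.

Conventions for the path: the level is B3LYP-D3(BJ)/def2-SVP in the gas phase and the energies are given in electronic energy, unless something else is named; a barrier is counted from the complex of the two partners. For the bonds, by bond order is meant the Wiberg bond order in the IAO basis, by charge the IAO charge.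

Where does the transition state lie? The transition state comes at 41% of the stretch of the path in which the bonds change. Watch Se6-O3 and O3-O5 at that spot: at 41% of the stretch of the path in which the bonds change the electronic energy at B3LYP-D3(BJ)/def2-SVP in the gas phase is 15.0 kcal/mol above the complex of the two partners, with Se6-O3 at 2.23 Å (bond order 0.42), H3-O4 at 1.68 Å (0.13), O3-H3 at 1.00 Å (0.73), O3-O5 at 1.82 Å (0.51).

How high is the barrier? The calculation gives a barrier in electronic energy above the complex of the two partners at ωB97M-V/def2-TZVP//B3LYP-D3(BJ)/def2-SVP in the gas phase that comes to 23.1 kcal/mol. Beside it stands a barrier in electronic energy above the complex of the two partners at B3LYP-D3(BJ)/def2-SVP in the gas phase that comes to 15.0 kcal/mol. The blind forecast of 9.0 kcal/mol for the barrier in electronic energy above the complex of the two partners at B3LYP-D3(BJ)/def2-SVP in the gas phase lies 6.0 kcal/mol under the calculated value.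

On where the saddle point sits, the blind forecast that the transition state would be early holds: judged by how far the bond changes have come at the transition state, 26% on average (under 40% early, over 60% late), the transition state is early; the per cent of the stretch says where it lies on the way, which is another measure.

Do the bonds change together or one after the other? The blind forecast that the path would run in two stages does not hold: along the path the bonds change in one stage. As for Se6-O3 and O3-H3, the forecast that Se6-O3 would change before O3-H3 along the path holds: along the path O3-H3 lags behind Se6-O3. On the peroxide side, along the path O3-H3 lags behind O3-O5. Bond by bond, Se6-O3 reaches half of its change at 55% of the stretch of the path in which the bonds change, and O3-O5 reaches half of its change at 44% of that stretch. For the hydrogen, along the path H3-O4 and O3-H3 change together.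

Now H3 between O3 and O4: at 99% of the stretch of the path in which the bonds change the electronic energy at B3LYP-D3(BJ)/def2-SVP in the gas phase is 5.0 kcal/mol below the complex of the two partners, with Se6-O3 at 1.79 Å (bond order 1.02), H3-O4 at 1.09 Å (0.60), O3-H3 at 1.45 Å (0.25), O3-O5 at 2.31 Å (0.05).

At 99% of that stretch the path is not yet at its end: the energy there lies 29.6 kcal/mol above the minimum at the product end of the path. The whole step has a reaction energy in electronic energy between the minima at the two ends of the path at B3LYP-D3(BJ)/def2-SVP in the gas phase that comes to -34.6 kcal/mol.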